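I read the drawing first: `c1cc([C:3](COC/[CH:2]=[CH:9]/[CH:6]=[CH2:8])=[CH2:7])ccn1>>c1cc([C@:3]23COC[C@@H:2]2[CH:9]=[CH:6][CH2:8][CH2:7]3)ccn1`. C3 carries the pyridyl ring. C3 also carries a methylene that runs through the oxygen and a second methylene to C2. C7 is a bare methylene end. C2, C9, C6 and C8 make a four-carbon chain with two double bonds, and C8 is its free end. Two bonds must form: C8-C7 and C2-C3. C6-C9 rises to a double bond. C8-C6 drops to a single bond, C9-C2 drops to a single bond, and C7-C3 drops to a single bond. The product has a five-membered ring holding the oxygen, fused to a six-membered ring. I commit to that reading.

The step drawn here, read from left to right, is an intramolecular Diels-Alder reaction.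

Now the height of the climb. The forecaster reasoned that the pyridyl ring would help the alkene at C3. It thought that making C3 quaternary would cost energy. It judged that the diene would bring no help. The forecaster reasoned that the short tether would hold the two pi systems close. It expected the trans arrangement to add a cost at the saddle point. The forecaster expected a barrier above that of a typical cycloaddition. For the far end, it reasoned that trading two pi bonds for two sigma bonds would release much energy. It expected the trans fusion and the quaternary C3 to take some of that back, so the reaction should release somewhat less than a simple cycloaddition.

I need a convention before any number: unless something else is named, an energy here is an electronic energy at ωB97M-V/def2-TZVP on geometries from B3LYP-D3(BJ)/def2-SVP in the gas phase, and a barrier is counted from the reactant at its lowest located minimum. The calculation places the saddle point at a barrier of 24.6 kcal/mol in electronic energy above the reactant at its lowest located minimum at ωB97M-V/def2-TZVP//B3LYP-D3(BJ)/def2-SVP in the gas phase. The blind forecast of 26.0 kcal/mol for the barrier in electronic energy above the reactant at its lowest located minimum at ωB97M-V/def2-TZVP//B3LYP-D3(BJ)/def2-SVP in the gas phase lies 1.4 kcal/mol over the calculated value and counts as a hit.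

I go on through the kinds of energy. Zero-point energy brings a barrier of 25.5 kcal/mol in electronic energy with zero-point energy above the reactant at its lowest located minimum at ωB97M-V/def2-TZVP//B3LYP-D3(BJ)/def2-SVP in the gas phase. Next I write down a barrier of 24.1 kcal/mol in enthalpy above the reactant at its lowest located minimum at ωB97M-V/def2-TZVP//B3LYP-D3(BJ)/def2-SVP in the gas phase.

The free energy of activation is the free-energy gap between the saddle point and the reactant, the quantity that enters a rate. The plain treatment yields a barrier of 29.2 kcal/mol in free energy (harmonic, 1 atm) above the reactant at its lowest located minimum at ωB97M-V/def2-TZVP//B3LYP-D3(BJ)/def2-SVP in the gas phase. The other standard state yields a barrier of 29.2 kcal/mol in free energy (harmonic, 1 M) above the reactant at its lowest located minimum at ωB97M-V/def2-TZVP//B3LYP-D3(BJ)/def2-SVP in the gas phase. Then I turn to the soft vibrations and note a barrier of 27.7 kcal/mol in free energy (low modes after Grimme, 1 atm) above the reactant at its lowest located minimum at ωB97M-V/def2-TZVP//B3LYP-D3(BJ)/def2-SVP in the gas phase. The same treatment at the other standard state brings a barrier of 27.7 kcal/mol in free energy (low modes after Grimme, 1 M) above the reactant at its lowest located minimum at ωB97M-V/def2-TZVP//B3LYP-D3(BJ)/def2-SVP in the gas phase.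

Where does the count start? So far it starts at the reactant's lowest minimum. The minimum at the reactant end of the path is a starting point of its own. From there the climb comes to a barrier of 21.2 kcal/mol in electronic energy above the minimum at the reactant end of the path at ωB97M-V/def2-TZVP//B3LYP-D3(BJ)/def2-SVP in the gas phase.

Now I follow the step to its end. The path ends with a reaction energy of -32.2 kcal/mol in electronic energy between the minima at the two ends of the path at ωB97M-V/def2-TZVP//B3LYP-D3(BJ)/def2-SVP in the gas phase. I also note a reaction energy of -27.7 kcal/mol in electronic energy between the minima at the two ends of the path at B3LYP-D3(BJ)/def2-SVP in the gas phase. The last count is a reaction energy of -30.2 kcal/mol in electronic energy between the separate, relaxed molecules of the two sides at ωB97M-V/def2-TZVP//B3LYP-D3(BJ)/def2-SVP in the gas phase. On the far end of the step, the blind forecast of -30.0 kcal/mol for the reaction energy in electronic energy between the separate, relaxed molecules of the two sides at ωB97M-V/def2-TZVP//B3LYP-D3(BJ)/def2-SVP in the gas phase lies 0.2 kcal/mol over the calculated value and counts as a hit.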